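The forecaster could see the drawn structures, the list of bonds that change, and the method to be used. It could see no energy, no distance and no charge from the calculation. The starting material is `[H]/N=C(\C(C)=N\C)N(N)N`, an open chain; with labels it reads `[H]/N=[C:5](\[C:7](C)=[N:3]\C)[N:6](N)N`. In it C5 carries an imine nitrogen with a hydrogen, and it is joined both to C7 and to N6. N6 bears two amino groups. C7 bears a methyl group and is doubly bonded to N3, which has a methyl group of its own. The product is `[H]/N=[C:5]1\[C-:7](C)[N:3](C)[N+:6]1(N)N`. In the drawing N6-N3 forms, so a ring of four atoms closes. C7-N3 drops to a single bond. C7 is drawn with a negative formal charge and N6 with a positive one. In the drawing no bond breaks.

From these structures the forecaster reasoned that N6 would attack N3 with its lone pair and that the electron pair of the double bond would be pushed onto C7. It thought the short chain could not supply a comfortable angle of approach, so the geometry at the top should be distorted. The forecaster argued that N6 would have to give up its conjugation with C5 to use its lone pair. It judged that the negative charge on C7 would find only weak support from its neighbours, and that the separated charges would get no help from any surrounding medium. The forecaster concluded that the product should lie well above the starting material. From that it inferred that the transition state should look like the product, with the ring almost closed. It expected the new nitrogen-nitrogen contact to be somewhat longer than an ordinary single bond. For the barrier it guessed a value of the kind it thought usual for a ring closure that separates charge.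

Now to the optimised saddle point, where the reacting atoms form a ring of four atoms. It has a single imaginary frequency of 471i cm-1. The new contact is the thing to look at in that structure, and the calculation finds an N6-N3 distance of 1.84 Å at the transition state. The forecast of 1.80 Å for N6-N3 came out 0.04 Å too short, which counts as a hit. For reference, the closed ring has an N6-N3 distance of 1.50 Å at the product end of the path.

A word on terms: by bond order is meant the Wiberg bond order in the IAO basis, by charge the IAO charge, at B3LYP-D3(BJ)/def2-SVP. The saddle point shows N6-N3 with a bond order of 0.59 at the transition state and C7-N3 with a bond order of 1.13. Around the rest of the ring there are C5-C7 with a bond order of 1.36 and N6-C5 with a bond order of 0.81. On the course of these changes, along the path the bonds change in one stage. Counted against the product, N6-N3 has covered 65% of the way to its product bond order at the transition state. As for where the saddle point lies on the path, the blind forecast that the transition state would be late holds: this is a late transition state.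

What remains is the height of the climb. The convention is this: barriers are counted from the minimum at the reactant end of the path; unless something else is named they are given in electronic energy, in the gas phase, at ωB97M-V/def2-TZVP//B3LYP-D3(BJ)/def2-SVP. The ring closure comes with a reaction energy of 63.3 kcal/mol in electronic energy between the minima at the two ends of the path at ωB97M-V/def2-TZVP//B3LYP-D3(BJ)/def2-SVP in the gas phase. To reach the saddle point the molecule faces a 78.7 kcal/mol barrier in electronic energy above the minimum at the reactant end of the path at ωB97M-V/def2-TZVP//B3LYP-D3(BJ)/def2-SVP in the gas phase. The blind forecast of 45.0 kcal/mol for the barrier in electronic energy above the minimum at the reactant end of the path at ωB97M-V/def2-TZVP//B3LYP-D3(BJ)/def2-SVP in the gas phase came out 33.7 kcal/mol too low.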